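`COc1cc[c:5]([O:2]/[C:3](C(F)(F)F)=[N:6]/C)cc1`

This case turns on a small set of groups, and the drawing shows where each one sits. C3 bears the trifluoromethyl group and is joined to both O2 and N6. N6 carries a methyl group. O2 links C3 to C5, a carbon of a benzene ring, and a methoxy group stands para to C5 on that ring. The step as drawn is `COc1cc[c:5]([O:2]/[C:3](C(F)(F)F)=[N:6]/C)cc1>>COc1cc[c:5]([N:6](C)[C:3](C(F)(F)F)=[O:2])cc1`. Comparing the two sides, C5-N6 forms and C5-O2 breaks, O2-C3 rises to a double bond and C3-N6 drops to a single bond. On the right-hand side N6 carries the methyl group, the ring and C3, and O2 is a carbonyl oxygen on C3. The step drawn here, read from left to right, is a Chapman rearrangement.

What can be expected from these structures alone comes from a blind forecast. The forecaster pictured N6 attacking C5 while the electrons of C5-O2 flowed back toward O2. The forecaster reasoned that the trifluoromethyl group would drain electron density from the imidate and make N6 a weaker nucleophile. The forecaster reasoned that the methoxy group would raise the energy of any negative charge on the ring carbons. The forecaster concluded that both effects would push the barrier up. The forecaster reasoned that the ring could not stabilize a genuine intermediate, so the path should run in a single stage. The forecaster expected C5-N6 to begin forming before C5-O2 lengthened much, since the ring should accept the nitrogen before it could release the oxygen. The transition state should be central, roughly midway between the two ends, with both bonds partly present.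

What follows is electronic energy at B3LYP-D3(BJ)/def2-SVP in the gas phase wherever nothing else is named, with each barrier counted from the minimum at the reactant end of the path. Charges are IAO charges and bond orders are Wiberg bond orders in the IAO basis.

Where does the transition state lie? The transition state lies at 47% of the stretch of the path in which the bonds change. For C5-N6 and C5-O2, at 47% of the stretch of the path in which the bonds change the electronic energy at B3LYP-D3(BJ)/def2-SVP in the gas phase is 45.6 kcal/mol above the minimum at the reactant end of the path, with C5-N6 at 1.95 Å (bond order 0.44), C5-O2 at 1.83 Å (0.48). The blind forecast that the transition state would be central holds: judged by how far the bond changes have come, the transition state is central. The climb to this point comes out as a barrier of 45.6 kcal/mol in electronic energy above the minimum at the reactant end of the path at B3LYP-D3(BJ)/def2-SVP in the gas phase. Beside it stands a barrier of 47.7 kcal/mol in electronic energy above the minimum at the reactant end of the path at ωB97M-V/def2-TZVP//B3LYP-D3(BJ)/def2-SVP in the gas phase. The blind forecast of 40.0 kcal/mol for the barrier in electronic energy above the minimum at the reactant end of the path at B3LYP-D3(BJ)/def2-SVP in the gas phase lies 5.6 kcal/mol under the calculated value. Regarding the profile as a whole, the blind forecast that the path would run in one stage holds: the path runs in one stage.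

Do C5-N6 and C5-O2 change together or one after the other? C5-O2 and C5-N6 are about equally far along at the transition state. Across the stretch, C5-O2 reaches half of its change at 47% of the stretch of the path in which the bonds change, and C5-N6 reaches half of its change at 50% of that stretch. The blind forecast that C5-N6 would change before C5-O2 along the path stays open: the calculation does not settle it.

Turning to C5-N6 and C5-O2 once more, at 76% of the stretch of the path in which the bonds change the electronic energy at B3LYP-D3(BJ)/def2-SVP in the gas phase is 30.2 kcal/mol above the minimum at the reactant end of the path, with C5-N6 at 1.73 Å (bond order 0.79), C5-O2 at 2.06 Å (0.14). The point at 76% of that stretch is not the path's end: its energy stands 50.1 kcal/mol above the minimum at the product end of the path. The calculation gives a reaction energy in electronic energy between the minima at the two ends of the path at B3LYP-D3(BJ)/def2-SVP in the gas phase that comes to -19.9 kcal/mol.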